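The two partners are `C=[C:5]=[CH2:3]`, in which the central carbon C5 carries two cumulated double bonds and C3 is one of its methylene ends, and `C[CH2:2][CH3:6]`, in which C2 is the middle carbon with a methyl group on one side and C6 on the other. H2 sits on C2 and H6 sits on C6, which are neighbours in the chain. With labels the reaction is `C=[C:5]=[CH2:3].C[CH2:2][CH3:6]>>C=[CH:5][CH3:3].C[CH:2]=[CH2:6]`. Read off the drawn structures, C2-H2 breaks and C6-H6 breaks, while C5-H2 forms and C3-H6 forms. C2-C6 rises to a double bond, and C3-C5 drops to a single bond. Both products are `C=CC`. The reacting atoms H2, C2, C6, H6, C3 and C5 close a ring of six atoms at the transition state.

From the structures alone the forecaster pictured a cyclic transfer of both hydrogens with no intermediate, and it expected the path to run in one stage. The forecaster reasoned that two strong, unpolarised bonds from carbon to hydrogen would have to be distorted at once, with no heteroatom to help, so the barrier should be very high. The forecaster thought the reaction would release too little energy to shift the saddle point toward either end, so the transition state should be central. For H6, the forecaster expected the bond to the carbon that gives it up to stretch first, so that C6-H6 would change before C3-H6.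

Two conventions are needed to follow the path. For the energies, barriers are counted from the complex of the two partners; unless something else is named they are given in electronic energy, in the gas phase, at B3LYP-D3(BJ)/def2-SVP. For the bonds, by bond order is meant the Wiberg bond order in the IAO basis, by charge the IAO charge.

The place to begin is the reactant end of the stretch, where the four bonds to H2 and H6 are the thing to look at: at 2% of the stretch of the path in which the bonds change the electronic energy at B3LYP-D3(BJ)/def2-SVP in the gas phase is 19.6 kcal/mol above the complex of the two partners, with C3-H6 at 1.92 Å (bond order 0.05), C5-H2 at 1.86 Å (0.06), C6-H6 at 1.10 Å (0.91), C2-H2 at 1.11 Å (0.89). What to look at next is where each hydrogen stands between its two carbons near the top of the profile: at 50% of that stretch the energy is 44.4 kcal/mol, with C3-H6 at 1.46 Å (bond order 0.43), C5-H2 at 1.28 Å (0.54), C6-H6 at 1.33 Å (0.52), C2-H2 at 1.43 Å (0.39).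

How high is the top itself? The calculation finds a 44.7 kcal/mol barrier in electronic energy above the complex of the two partners at B3LYP-D3(BJ)/def2-SVP in the gas phase. On the same geometry, the second method gives a 52.9 kcal/mol barrier in electronic energy above the complex of the two partners at ωB97M-V/def2-TZVP//B3LYP-D3(BJ)/def2-SVP in the gas phase. As to the height, the blind forecast of 44.0 kcal/mol for the barrier in electronic energy above the complex of the two partners at B3LYP-D3(BJ)/def2-SVP in the gas phase lies 0.7 kcal/mol under the calculated value and counts as a hit.

Where on the stretch does the saddle point lie? The transition state lies at 48% of the stretch of the path in which the bonds change. The blind forecast that the transition state would be central holds: judged by how far the bond changes have come, the transition state is central.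

The remaining question is how the changes are distributed along the path. For the two bonds of the propane partner, along the path C2-H2 and C6-H6 change together. Turning to the sequence for H6: the blind forecast that C6-H6 would change before C3-H6 along the path stays open: the calculation does not settle it. On the number of stages, the forecast that the path would run in one stage holds: the path has a single stage.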